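A: In `CCC(=O)/[C:6]([CH3:5])=[CH:8]/[C:2](C)=[O:1]>>CCC(=O)[C:6](=[CH2:5])/[CH:8]=[C:2](/C)[OH:1]`, the methyl carbon C5 sits on the alkene carbon C6, and C6 also carries a propanoyl group. Across the double bond, C8 bears one hydrogen and joins the carbonyl carbon C2, which holds O1 and a methyl group.

B: And what must move?

A: H5 leaves C5 and arrives on O1, so H5-C5 breaks and H5-O1 forms. C5-C6 rises to a double bond and C8-C2 rises to a double bond, while C6-C8 drops to a single bond and C2-O1 drops to a single bond. As drawn, from left to right, this step is a [1,5] sigmatropic shift of hydrogen from a methyl group, cis to the carbonyl group, to the oxygen of an enone or enal, giving a dienol.

B: What would one expect from the structures alone?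

A: The forecaster reasoned that turning a ketone into an enol would cost energy. The forecaster expected an uphill step and a late transition state because of that cost. The forecaster reasoned that this cost would add to the barrier for the passage of the hydrogen from C5 to O1. The forecaster pictured the hydrogen moving in one continuous motion, so the path should have a single stage. It expected H5-C5 to stretch ahead of the formation of H5-O1.

B: Then let us walk the path. State your conventions and take H5, between C5 and O1.

A: Unless the sentence names something else, read every energy as electronic energy at B3LYP-D3(BJ)/def2-SVP in the gas phase and every barrier as measured from the minimum at the reactant end of the path. The bond orders are of Wiberg's kind, in the IAO basis. For H5, 4% into the stretch of the path in which the bonds change, the electronic energy at B3LYP-D3(BJ)/def2-SVP in the gas phase stands at 9.7 kcal/mol above the minimum at the reactant end of the path; H5-O1 is 1.87 Å long (bond order 0.04), H5-C5 is 1.10 Å long (0.89).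

B: Where does the transition state lie?

A: The transition state lies at 45% of the stretch of the path in which the bonds change.

B: How high does it stand?

A: The calculation finds a barrier that comes to 30.7 kcal/mol above the minimum at the reactant end of the path, in electronic energy at ωB97M-V/def2-TZVP//B3LYP-D3(BJ)/def2-SVP in the gas phase. Beside it stands a barrier that comes to 28.0 kcal/mol above the minimum at the reactant end of the path, in electronic energy at B3LYP-D3(BJ)/def2-SVP in the gas phase. The blind forecast of 40.0 kcal/mol for the barrier in electronic energy above the minimum at the reactant end of the path at B3LYP-D3(BJ)/def2-SVP in the gas phase came out 12.0 kcal/mol too high. On the place of the saddle point: the blind forecast that the transition state would be late does not hold: early or late is judged here by the bond orders: on average the two forming and breaking bonds have come 53% of their way at the transition state (early under 40%, late over 60%), which makes it central; the place on the way, in per cent of the stretch, is a second measure.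

B: Do H5-C5 and H5-O1 change together or one after the other?

A: H5-C5 and H5-O1 are about equally far along at the transition state. H5-C5 has made half of its change by 43% of the stretch of the path in which the bonds change, and H5-O1 has made half of its change by 45% of that stretch. As for the sequence, the blind forecast that H5-C5 would change before H5-O1 along the path stays open: the calculation does not settle it.

B: And the shape of the path?

A: The forecast that the path would run in one stage holds: the path has a single stage.

B: Now H5 on the far side of the saddle point.

A: Here again H5-O1 and H5-C5 are the bonds to read: 51% into the stretch of the path in which the bonds change, the electronic energy at B3LYP-D3(BJ)/def2-SVP in the gas phase stands at 26.7 kcal/mol above the minimum at the reactant end of the path; H5-O1 is 1.15 Å long (bond order 0.54), H5-C5 is 1.48 Å long (0.31). The point at 51% of that stretch is not the path's end: its energy stands 16.7 kcal/mol above the minimum at the product end of the path. The step has a reaction energy that comes to 10.0 kcal/mol between the minima at the two ends of the path, in electronic energy at B3LYP-D3(BJ)/def2-SVP in the gas phase.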